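I begin with the drawing. The reactant is `N#Cc1cccc([C@H:3]2[CH:5]=[CH:7][CH2:4][N:9]=[N:1]2)c1`. C3 carries one hydrogen and an aryl ring. That aryl ring has a cyano group in the meta position. C4 is a plain methylene. C3 is bonded to N1. C4 is bonded to N9. C5 sits next to C3, and C7 sits next to C4. The central ring has six atoms, four carbons and two nitrogens. It holds two double bonds, one between two carbons and one between the two nitrogens.

Now I list the bonds I must track. Two bonds break: C3-N1 and C4-N9. C3-C5 rises to a double bond. C7-C4 rises to a double bond. C5-C7 drops to a single bond. N9-N1 rises to a triple bond. I end up with two products, the diene `[CH2:4]=[CH:7]/[CH:5]=[CH:3]\c1cccc(C#N)c1` and dinitrogen `N#N`. In the diene the aryl ring is still on C3, and C4 is the methylene end.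

As drawn, from left to right, this step is a retro-Diels-Alder loss of dinitrogen from a 3,6-dihydropyridazine to a diene.

What would one expect from these structures? The forecaster reasoned that the ring should come apart through one transition state. It expected no intermediate on the way. The forecaster reasoned that the two breaking bonds would be unequal. It argued that the aryl ring on C3 would spread the developing radical character as C3-N1 stretched. The forecaster thought the cyano group would add to that help, which is probably mistaken, since benzylic radical character does not spread onto a meta substituent. C4 would have no such help. C3-N1 should therefore be the earlier change, with C4-N9 following before the same saddle was passed.

The forecaster judged the driving force to be large. It pictured dinitrogen as an exceptionally stable fragment. It reasoned that a strongly downhill step would reach its saddle with the breaking bonds only moderately stretched. The forecaster concluded that the transition state would be early.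

The forecaster thought the aryl group would lower the cost somewhat by helping the lead bond cleavage. It assumed that this functional would give a barrier a touch on the high side. The forecaster inferred its figure for the barrier from this reasoning.

Now I follow the path from the reactant end. Barriers are counted from the minimum at the reactant end of the path; unless something else is named they are given in electronic energy, in the gas phase, at B3LYP-D3(BJ)/def2-SVP. The bond orders are of Wiberg's kind, in the IAO basis. I will watch the lengths and bond orders of C3-N1 and C4-N9. I start at the near end of the stretch in which they change.

3% into the stretch of the path in which the bonds change, the electronic energy at B3LYP-D3(BJ)/def2-SVP in the gas phase stands at 2.5 kcal/mol above the minimum at the reactant end of the path; C3-N1 is 1.65 Å long (bond order 0.82), C4-N9 is 1.53 Å long (0.92).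

How many stages does the path have? The blind forecast that the path would run in one stage holds: the path runs in one stage.

Next I go to the top of the climb. Where does it lie? The transition state lies at 30% of the stretch of the path in which the bonds change. What do the same two bonds show at that spot? 30% into the stretch of the path in which the bonds change, the electronic energy at B3LYP-D3(BJ)/def2-SVP in the gas phase stands at 8.6 kcal/mol above the minimum at the reactant end of the path; C3-N1 is 1.97 Å long (bond order 0.50), C4-N9 is 1.71 Å long (0.68). The blind forecast that the transition state would be early holds: judged by how far the bond changes have come, the transition state is early.

How high is that top? The saddle stands at a barrier of 8.6 kcal/mol in electronic energy above the minimum at the reactant end of the path at B3LYP-D3(BJ)/def2-SVP in the gas phase. Beside it I put a barrier of 13.3 kcal/mol in electronic energy above the minimum at the reactant end of the path at ωB97M-V/def2-TZVP//B3LYP-D3(BJ)/def2-SVP in the gas phase. On the height of the climb, the blind forecast of 29.0 kcal/mol for the barrier in electronic energy above the minimum at the reactant end of the path at B3LYP-D3(BJ)/def2-SVP in the gas phase came out 20.4 kcal/mol too high.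

Now I ask about the sequence of the two bond changes. C3-N1 reaches half of its change at 33% of the stretch of the path in which the bonds change. C4-N9 reaches half of its change at 42% of that stretch. The blind forecast that C3-N1 would change before C4-N9 along the path has the numbers leaning its way: they put C3-N1 ahead, though not by enough on every measure for a firm call.

Now the far side of the stretch. I keep my eye on the same two bonds.

98% into the stretch of the path in which the bonds change, the electronic energy at B3LYP-D3(BJ)/def2-SVP in the gas phase stands at 21.5 kcal/mol below the minimum at the reactant end of the path; C3-N1 is 2.53 Å long (bond order 0.05), C4-N9 is 2.47 Å long (0.06). At 98% of that stretch the path is not yet at its end: the energy there lies 11.8 kcal/mol above the minimum at the product end of the path. The calculation gives a reaction energy of -33.3 kcal/mol in electronic energy between the minima at the two ends of the path at B3LYP-D3(BJ)/def2-SVP in the gas phase.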